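Question: for the fragmentation `[H]/N=[C:7](/C)[C:9](=C)[C:8](=O)[NH2:1]>>[H]/N=[C:7](/C)[NH2:1].C=[C:9]=[C:8]=O`, say how the reacting bonds change along the path, where the transition state lies and how high the barrier is.

The answer starts from the drawn structure of the reactant `[H]/N=[C:7](/C)[C:9](=C)[C:8](=O)[NH2:1]`. C9 is the central atom: it carries a terminal methylene group through a double bond, the imine carbon C7 on one side and the amide carbon C8 on the other. C7 bears a methyl group and the imine nitrogen. C8 bears the carbonyl oxygen and the amino nitrogen N1. The products are `[H]/N=[C:7](/C)[NH2:1]` and `C=[C:9]=[C:8]=O`. To get there, C7-N1 forms, C9-C7 breaks and C8-N1 breaks. The reacting atoms C7, C9, C8 and N1 form a ring of four atoms at the transition state.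

A forecaster who saw only the structures expected a costly step. The forecaster reasoned that a four-membered array is expensive and that the two bonds to be cut are hardly weakened in the reactant. It reasoned that N1 would give up its conjugation with the carbonyl group as it swings toward C7, so that C8-N1 should stretch while the new bond grows. The forecaster thought that C9-C7 would give way only once C8 had taken on the character of the cumulated product, so C8-N1 should change before C9-C7. The forecaster judged the fragmentation to be endothermic and therefore expected a late transition state. It expected the delay of the carbon-carbon cleavage to split the path into two stages through one transition state.

Two conventions come before the numbers. For the energies, the level is B3LYP-D3(BJ)/def2-SVP in the gas phase and the energies are given in electronic energy, unless something else is named; a barrier is counted from the minimum at the reactant end of the path. For the bonds, bond orders are Wiberg bond orders in the IAO basis and charges are IAO charges.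

On the climb the thing to look at is the distance from N1 to its two carbon neighbours, and the link between C9 and C7. The calculation gives that at 26% of the stretch of the path in which the bonds change the electronic energy at B3LYP-D3(BJ)/def2-SVP in the gas phase is 65.9 kcal/mol above the minimum at the reactant end of the path, with C7-N1 at 1.87 Å (bond order 0.33), C9-C7 at 1.77 Å (0.79), C8-N1 at 1.48 Å (0.91).

Where is the top of the path? The calculation gives that the transition state lies at 44% of the stretch of the path in which the bonds change. On its position: the blind forecast that the transition state would be late does not hold: judged by how far the bond changes have come, the transition state is central.

How high is it? The calculation gives a barrier of 82.9 kcal/mol in electronic energy above the minimum at the reactant end of the path at B3LYP-D3(BJ)/def2-SVP in the gas phase. A single-point energy on the same geometry gives a barrier of 86.3 kcal/mol in electronic energy above the minimum at the reactant end of the path at ωB97M-V/def2-TZVP//B3LYP-D3(BJ)/def2-SVP in the gas phase. On the height: the blind forecast of 55.0 kcal/mol for the barrier in electronic energy above the minimum at the reactant end of the path at B3LYP-D3(BJ)/def2-SVP in the gas phase came out 27.9 kcal/mol too low.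

Beyond the top, the same three bonds are worth a second look, now on the product side. The calculation gives that at 75% of the stretch of the path in which the bonds change the electronic energy at B3LYP-D3(BJ)/def2-SVP in the gas phase is 67.1 kcal/mol above the minimum at the reactant end of the path, with C7-N1 at 1.44 Å (bond order 0.99), C9-C7 at 2.52 Å (0.04), C8-N1 at 1.88 Å (0.39).

What about the sequence of the bond changes? According to the calculation, C7-N1 reaches half of its change at 38% of the stretch of the path in which the bonds change, and C9-C7 reaches half of its change at 41% of that stretch. For the amide bond, C8-N1 reaches half of its change at 57% of that stretch. On the sequence of the two breaking bonds: the blind forecast that C8-N1 would change before C9-C7 along the path has the numbers leaning against it: they put C9-C7 ahead, though not by enough on every measure for a firm call. On the course of the path as a whole: the forecast that the path would run in two stages does not hold: the path runs in one stage.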